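The step `COc1c[n:8][c:5]([N:9]=[N+:3]=[N-:7])s1>>COc1c[n:8]2[c:5](s1)[n:9][n:3][n:7]2` has one bond to make, N8-N7, and no bond to break as drawn. The azide chain is attached to C5 through N9 and ends in N7, and N8 is the ring nitrogen bonded to C5. N7 bonds to N8, so a new five-membered ring closes from N8, C5, N9, N3 and N7. It shares C5 and N8 with the ring that carries the methoxy group and the sulfur atom. The step drawn here, read from left to right, is an azide-tetrazole ring closure.

The saddle point and the minima on both sides were optimised at B3LYP-D3(BJ)/def2-SVP. Every other level here is a single point on those structures. How high is the barrier, what is the reaction energy, and how far do these numbers differ from level to level?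

What follows is electronic energy at B3LYP-D3(BJ)/def2-SVP in the gas phase wherever nothing else is named, with each barrier counted from the reactant at its lowest located minimum. The calculation gives the step a barrier of 24.5 kcal/mol in electronic energy above the reactant at its lowest located minimum at B3LYP-D3(BJ)/def2-SVP in the gas phase. Its reactant and product are separated by a reaction energy of 4.6 kcal/mol in electronic energy between the separate, relaxed molecules of the two sides at B3LYP-D3(BJ)/def2-SVP in the gas phase.

What does PBE0-D3(BJ)/def2-SVP give for these structures? The saddle point lies at a barrier of 24.7 kcal/mol in electronic energy above the reactant at its lowest located minimum at PBE0-D3(BJ)/def2-SVP//B3LYP-D3(BJ)/def2-SVP in the gas phase. For the overall step, this single point yields a reaction energy of 0.5 kcal/mol in electronic energy between the separate, relaxed molecules of the two sides at PBE0-D3(BJ)/def2-SVP//B3LYP-D3(BJ)/def2-SVP in the gas phase. Set against B3LYP-D3(BJ)/def2-SVP, PBE0-D3(BJ)/def2-SVP//B3LYP-D3(BJ)/def2-SVP moves the barrier, counted from the reactant at its lowest located minimum, by 0.3 kcal/mol, which counts as about the same, both in electronic energy in the gas phase.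

Three levels remain, all with one functional and each with its own basis set. What does ωB97X-D/def2-SVP give? The saddle point now stands at a barrier of 25.7 kcal/mol in electronic energy above the reactant at its lowest located minimum at ωB97X-D/def2-SVP//B3LYP-D3(BJ)/def2-SVP in the gas phase. The overall step comes to a reaction energy of 0.0 kcal/mol in electronic energy between the separate, relaxed molecules of the two sides at ωB97X-D/def2-SVP//B3LYP-D3(BJ)/def2-SVP in the gas phase. Set against B3LYP-D3(BJ)/def2-SVP, ωB97X-D/def2-SVP//B3LYP-D3(BJ)/def2-SVP raises the barrier, counted from the reactant at its lowest located minimum, by 1.3 kcal/mol, both in electronic energy in the gas phase.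

And ωB97X-D/def2-TZVP? This single point yields a barrier of 25.2 kcal/mol in electronic energy above the reactant at its lowest located minimum at ωB97X-D/def2-TZVP//B3LYP-D3(BJ)/def2-SVP in the gas phase. For the overall step it yields a reaction energy of -0.6 kcal/mol in electronic energy between the separate, relaxed molecules of the two sides at ωB97X-D/def2-TZVP//B3LYP-D3(BJ)/def2-SVP in the gas phase. Set against B3LYP-D3(BJ)/def2-SVP, ωB97X-D/def2-TZVP//B3LYP-D3(BJ)/def2-SVP moves the barrier, counted from the reactant at its lowest located minimum, by 0.8 kcal/mol, which counts as about the same, both in electronic energy in the gas phase.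

And ωB97X-D/6-311+G(d,p)? Here the saddle point stands at a barrier of 24.3 kcal/mol in electronic energy above the reactant at its lowest located minimum at ωB97X-D/6-311+G(d,p)//B3LYP-D3(BJ)/def2-SVP in the gas phase. The overall step comes to a reaction energy of -0.5 kcal/mol in electronic energy between the separate, relaxed molecules of the two sides at ωB97X-D/6-311+G(d,p)//B3LYP-D3(BJ)/def2-SVP in the gas phase. Set against B3LYP-D3(BJ)/def2-SVP, ωB97X-D/6-311+G(d,p)//B3LYP-D3(BJ)/def2-SVP moves the barrier, counted from the reactant at its lowest located minimum, by 0.1 kcal/mol, which counts as about the same, both in electronic energy in the gas phase.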